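`C#[C:4][O:9][CH:7](N)[O:2]C`

Which bonds are made and broken among O2, C4, C7 and O9 in `C#[C:4][O:9][CH:7](N)[O:2]C>>N[CH:7]=[O:9].C#[C:4][O:2]C`? A class here gathers steps in which the same bonds change; in this step a carbon-oxygen bond forms, two carbon-oxygen bonds break and a carbon-oxygen single bond becomes a double bond; its fellow members are steps that start from one molecule, from two public data sets, recomputed here. Membership goes by the changing bonds and by which of them share an atom, not by what else the molecule bears; the largest member has 10 non-hydrogen atoms.

What does the one reactant molecule look like? Its hub is C7, a carbon that carries one hydrogen, an amino group and two oxygens, O2 and O9. The amino nitrogen bears two hydrogens and stands outside the set of labelled atoms. O2 links C7 to a methyl group. O9 links C7 to C4, and it has no other partner. C4 is the inner carbon of an ethynyl group: a triple bond joins it to a terminal carbon with one hydrogen.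

Which atoms change partners? O2-C4 forms, a new bond between the oxygen on C7 and the ethynyl carbon. O9-C4 breaks, which parts the ethynyl group from O9. C7-O2 breaks as well, and C7-O9 rises to a double bond. At the saddle point the reacting atoms O2, C4, O9 and C7 form a ring of four atoms.

What do the products bear? One molecule becomes two. In `N[CH:7]=[O:9]`, C7 bears O9 through the new double bond, next to its hydrogen and amino group. In `C#[C:4][O:2]C`, C4 bears O2 in place of O9, and O2 links it to the methyl group.

The two barriers told here count from the minimum at the reactant end of the path; in this class one molecule passes through the saddle point; all at B3LYP-D3(BJ)/def2-SVP, geometries and harmonic frequencies too, as an ideal gas at 298.15 K and 1 atm. A free energy of activation holds more than the electronic barrier: the changes in zero-point energy and thermal enthalpy, and the entropy change times minus the temperature. In free energy the barrier of this step reads 53.9 kcal/mol, in electronic energy 54.9 kcal/mol: they differ by the correction, -1.0 kcal/mol. Among 110 steps of this class the correction runs from -3.4 kcal/mol to -0.9 kcal/mol in four cases of five, with -2.1 kcal/mol as its median; the step told here lies inside that range. For a further step of the class: its electronic barrier less 2.1 kcal/mol, margin 1.3 kcal/mol: enough in at least four of five counted steps. Checked on this step itself: 52.8 kcal/mol from the rule, 53.9 kcal/mol from the calculation, a distance of 1.1 kcal/mol, inside the margin.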